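`COc1ccc([C:8]2=[CH:4][O:6][C@@H:1]2C)cc1`

The one bond that has to break is O6-C1, in the reaction `COc1ccc([C:8]2=[CH:4][O:6][C@@H:1]2C)cc1>>COc1ccc(/[C:8]([CH:4]=[O:6])=[CH:1]\C)cc1`. The step drawn here, read from left to right, is a four-electron ring opening of a 2H-oxete. The reactant holds a four-membered ring of one oxygen and three carbon atoms, with one double bond in that ring. Going round it, O6 is joined to C4, C4 is joined by the double bond to C8, C8 is joined to C1, and C1 is joined back to O6. O6 is an ether oxygen with two single bonds, one to C4 and one to C1. C4 is a vinylic carbon that bears one hydrogen. C8, the other vinylic carbon, bears a para-methoxyphenyl group and no hydrogen. C1 is the saturated ring carbon: it bears one hydrogen and a methyl group, and it is the one stereocentre of the molecule, drawn with a defined configuration.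

One bond breaks in this step, O6-C1, and no connection forms between atoms that are unbonded in the reactant. The other three ring bonds stay in place and change their order: O6-C4 rises to a double bond, C8-C1 rises to a double bond, and C4-C8 drops to a single bond. No hydrogen changes its atom, and the methyl and para-methoxyphenyl groups stay where they are attached. The product `C/[CH:1]=[C:8](/[CH:4]=[O:6])c1ccc(OC)cc1` is an open-chain unsaturated aldehyde with no ring left at the reacting atoms. C4 is now an aldehyde carbon, bearing its hydrogen and doubly bonded to O6. C8 bears this formyl group and the aryl group, and its new double bond leads to C1, which now bears its hydrogen and methyl group at a trigonal carbon and is no longer a stereocentre.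

In this class one molecule passes through the saddle point; level, geometries and harmonic frequencies: B3LYP-D3(BJ)/def2-SVP; an ideal gas, 298.15 K, 1 atm; barriers count from the reactant at its lowest located minimum. From electronic to Gibbs free energy a barrier adds three changes: zero-point energy, thermal enthalpy, and entropy times minus the temperature. A correction of -2.1 kcal/mol leads from 23.8 kcal/mol in electronic energy to 21.7 kcal/mol in free energy. By itself the entropy term is -0.4 kcal/mol: on one molecule's way to the saddle point, translation and nearly all rotation stay as they were. In the 212 reactions counted for this class the median correction is -1.9 kcal/mol, four in five from -2.6 kcal/mol to -1.0 kcal/mol; here it lies inside that range. What to try on a further reaction of the class: take off 1.9 kcal/mol, allow a margin of 0.9 kcal/mol; at least four cases in five stayed inside that. What the median correction gives here, 21.9 kcal/mol, misses the computed 21.7 kcal/mol by 0.2 kcal/mol: inside the margin.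

How often such an estimate holds was counted on some computed cases of the class; for further cases it may hold less often.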